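`C[C:1](C)(C(=O)C(F)(F)F)[C:7](=O)[N:6]=[N+:3]=[N-:9]>>C[C:1](C)(C(=O)C(F)(F)F)[N:6]=[C:7]=O.[N:3]#[N:9]`

`CC(=O)N(C)[C:1](C)(C)[C:7](=O)[N:6]=[N+:3]=[N-:9]>>CC(=O)N(C)[C:1](C)(C)[N:6]=[C:7]=O.[N:3]#[N:9]`

The pair shown is made of two reactions of a single class: each time, from left to right as drawn, a Curtius rearrangement.

Both reactions share one core: C1 carries two methyl groups and is bonded to C7, the carbonyl carbon of an acyl azide with the nitrogen chain N6, N3, N9. The left-hand side of the trifluoroacetyl member and that of the acetyl(methyl)amino member each hold one such acyl azide. Each right-hand side holds two molecules: an isocyanate, in which N6 is bonded to C7 and C7 to its oxygen, and molecular nitrogen, made of N3 and N9. The bond changes are the same in both members. C1-N6 forms, a bond that the left-hand side lacks. C1-C7 breaks, and N6-N3 breaks. C7-N6 rises to a double bond. N3-N9, drawn double on the left-hand side, rises to a triple bond. The one group that is changed is the group on C1: a trifluoroacetyl group in the trifluoroacetyl member, bonded through its carbonyl carbon, and an acetyl(methyl)amino group in the acetyl(methyl)amino member, bonded through its nitrogen. On the left-hand side this group sits on C1, an atom whose bonds change, with C7 as the neighbouring atom; on the right-hand side it sits on C1 as well, with N6 as that neighbour.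

A difference of 1.0 kcal/mol or less is too close to call; above that, the lower reaction energy is the more negative or less positive one; right-hand side less left-hand side, taken between the separate, relaxed molecules of the two sides: that is either member's reaction energy; the structures of reactants and products were optimised once, at B3LYP-D3(BJ)/def2-SVP, and their harmonic frequencies come from that level too; the level B3LYP-D3(BJ)/def2-SVP and the gas phase are common to the four reaction energies; the conditions behind a free energy are an ideal gas at 1 atm for each molecule, and 298.15 K; both reactions split one molecule into two; the entropy gained with the new free motion enters only the free energy, with a minus sign.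

For the reaction energy in electronic energy the calculation returns -44.2 kcal/mol for the trifluoroacetyl member and -44.1 kcal/mol for the acetyl(methyl)amino member: a difference of 0.1 kcal/mol, too close to call.

Taken in free energy, the reaction energy is -56.7 kcal/mol in the trifluoroacetyl member's case and -57.8 kcal/mol in the acetyl(methyl)amino member's: a difference of 1.1 kcal/mol, and the acetyl(methyl)amino member lies lower.

The difference, the acetyl(methyl)amino member's reaction energy less the trifluoroacetyl member's, is what a formal exchange would cost or give: the acetyl(methyl)amino member's reaction forwards together with the trifluoroacetyl member's backwards.

Between electronic energy and free energy the shifts in reaction energy are -12.5 kcal/mol for the trifluoroacetyl member, -13.7 kcal/mol for the acetyl(methyl)amino member; the difference reads +0.1 kcal/mol in electronic energy and -1.1 kcal/mol in free energy and so changes by 1.2 kcal/mol.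

From 203 reactions of this class 297 pairs were formed and counted: signs aside, the median is 12.7 kcal/mol for a reaction energy's shift and 0.4 kcal/mol for a difference's change, and 0.8 kcal/mol bounds the change in eight pairs out of ten; ranking is possible in electronic energy for 148 pairs: in free energy the ranking comes out the same in 126, opposite in none, too close to call in 22; this pair is one of the pairs counted for the class.

Given a further pair from this class, the difference in free energy can be put equal to the one in electronic energy, a rule that is off by 0.8 kcal/mol or less eight times out of ten; of the 148 ranked pairs the ranking survives in 126; one reaction energy alone shifts by 12.7 kcal/mol in the median, at least double the 0.4 kcal/mol of a difference; the accuracy of the harmonic treatment is not what these counts test.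

This pair: a change of 1.2 kcal/mol in the difference, outside the 0.8 kcal/mol that covers eight pairs in ten; the call is too close in electronic energy; in free energy the lower reaction energy belongs to the acetyl(methyl)amino member.

How often such an estimate holds was counted on some computed cases of the class; for further cases it may hold less often.

The electronic reaction energies are better taken from ωB97M-V/def2-TZVP, which on the same geometries gives -53.8 kcal/mol for the trifluoroacetyl member and -53.2 kcal/mol for the acetyl(methyl)amino member.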